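Student: What changes in the bonds when this diazo compound meets this thiocarbonyl partner, and how should I read the step's reaction energy?

Tutor: Let us begin with the groups at the reacting atoms in `c1ccc([CH:3]=[N+:1]=[N-:5])cc1.[CH2:8]=[S:7]>>c1ccc([C@H:3]2[N:1]=[N:5][CH2:8][S:7]2)cc1`. A phenyl group sits on C3, which is one end of the chain of C3, N1 and N5, and N5 is the other end. This left-hand molecule is phenyldiazomethane, drawn with a formal positive charge on N1 and a formal negative charge on N5. Its partner is thioformaldehyde, a methylene end C8 double-bonded to S7. As drawn, from left to right, this step is a 1,3-dipolar cycloaddition of a diazo compound to a thiocarbonyl group. The right-hand side holds one molecule, and every atom of the two starting molecules is part of it. It is a five-membered ring of S7, C3, N1, N5 and C8, with a nitrogen-nitrogen double bond and the phenyl group as its one substituent. Two bonds are new on the product side: C3-S7 forms, joining the phenyl-bearing carbon to sulfur, and N5-C8 forms, joining the end nitrogen to the methylene carbon. C3-N1 drops to a single bond. S7-C8 drops to a single bond as well. Both formal charges are gone on the product side, and C3 is drawn there as a stereocentre.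

In this class two molecules become one; both reaction energies are taken between the separate, relaxed molecules of the two sides, the reactant side's energy being taken off the product side's; the level is B3LYP-D3(BJ)/def2-SVP in the gas phase, for geometries and harmonic frequencies too. This step's reaction energy: -31.5 kcal/mol in electronic energy, -27.1 kcal/mol with zero-point energy; the correction is +4.4 kcal/mol. Every vibration keeps some energy even at absolute zero, its zero-point energy; one molecule made from two has more vibrations than the two had together. Over all 22,029 computed steps in which two molecules become one, whatever their class, none larger than 28 non-hydrogen atoms, around a median of +4.5 kcal/mol, four in five of the corrections lie from +3.4 kcal/mol to +5.6 kcal/mol; for a similar step of a class not counted here: add 4.5 kcal/mol to its electronic reaction energy; margin 1.1 kcal/mol. That count is mostly of cycloadditions, though, and a whole class of any kind can lie outside its margin. +4.0 kcal/mol is the median correction of 71 counted steps of this one class; four in five of them lie from +3.4 kcal/mol to +4.7 kcal/mol; this step lies inside that range. For a further step of the class: add 4.0 kcal/mol to its electronic reaction energy to obtain the one with zero-point energy; margin 0.7 kcal/mol, that range's farthest reach from its median; both margins are on the correction between the two kinds of energy, neither on the level's own error. On this step, by the count of molecules alone, -31.5 kcal/mol plus 4.5 kcal/mol gives -27.0 kcal/mol, 0.1 kcal/mol from the computed -27.1 kcal/mol: inside the count's margin of 1.1 kcal/mol. The class's rule on this step: -31.5 kcal/mol plus 4.0 kcal/mol gives -27.5 kcal/mol, 0.4 kcal/mol from the computed -27.1 kcal/mol, inside the class's margin of 0.7 kcal/mol; of the two the rule by the count of molecules lands nearer.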